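Which bonds have to be made and which broken, by atom label, in `[Cl:6][C:2][Cl:3].O=C1CCC[CH:7]=[C:4]1F>>O=C1CCC[C@@H:7]2[C@:2]([Cl:6])([Cl:3])[C@:4]12F`? The step drawn here, read from left to right, is an addition of a singlet carbene to an alkene (cyclopropanation). The two bonds to be made are C2-C7 and C2-C4, both from the same carbon. No bond is broken outright, and C7-C4 drops to a single bond. Two molecules stand on the left. One is the carbene `[Cl:6][C:2][Cl:3]`, in which C2 carries Cl6 and Cl3 and nothing else. The other, `O=C1CCC[CH:7]=[C:4]1F`, is a ketone with a six-membered ring, and its carbon-carbon double bond lies next to the carbonyl group. C4 is the alkene carbon joined directly to the carbonyl carbon, and it carries the fluorine. C7 carries one hydrogen and is joined to a methylene group of the ring. One molecule stands on the right, `O=C1CCC[C@@H]2C(Cl)(Cl)[C@]12F`, a bicyclic ketone in which a three-membered ring shares one edge with the six-membered ring. The new ring is made of C2, C4 and C7, with C7-C4 as the shared edge. In the product C2 has four single bonds, to Cl6, Cl3, C4 and C7. C4 also has four, to the fluorine, the carbonyl carbon, C2 and C7. By reaction energy is meant the difference between the separate, relaxed molecules of the two sides; the energies are electronic, in the gas phase; both levels are run on one set of geometries, from B3LYP-D3(BJ)/def2-SVP. This step's reaction energy reads -61.4 kcal/mol at B3LYP-D3(BJ)/def2-SVP and -59.0 kcal/mol at ωB97M-V/def2-TZVP, a shift of +2.4 kcal/mol. Within the class, over 134 counted steps, the shift has a median of +5.1 kcal/mol, eight of ten from +3.1 kcal/mol to +5.7 kcal/mol; this step, one of those counted, lies under that span. As to a further step of the class, add 5.1 kcal/mol to its reaction energy at B3LYP-D3(BJ)/def2-SVP to estimate the one at ωB97M-V/def2-TZVP, with a margin of 2.0 kcal/mol, that span's farthest reach from its median; what the margin covers is the shift's spread among the counted steps, not the error of either level. For this step the rule yields -61.4 kcal/mol plus 5.1 kcal/mol, that is -56.3 kcal/mol; the calculation at ωB97M-V/def2-TZVP has -59.0 kcal/mol, 2.7 kcal/mol away, outside the margin.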